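Student: If ammonia meets this keto formate, which bonds change, and where on the path do they change?

Start with the drawings. The first reactant is `C[C:5](CO[CH:6]=O)=[O:7]`. It holds a ketone carbon, C5, which bears a methyl group, the oxygen O7 and a methylene group. That methylene is joined through the ester oxygen to the formyl carbon C6, and C6 carries the hydrogen H6. The second reactant is ammonia, `[NH3:4]`, with the nitrogen N4 and one of its hydrogens referred to here as H4. The product is `C[CH:5](CO[C:6](=O)[NH2:4])[OH:7]`, where N4 sits on C6 and where C5 has become an alcohol carbon.

Comparing the two sides gives the list of changes. C6-N4 forms. C6-H6 breaks. C5-H6 forms. N4-H4 breaks. O7-H4 forms. C5-O7 drops to a single bond. At the transition state the reacting atoms make a ring of six atoms.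

What would one expect from the structures alone? The forecaster reasoned that a heavy-atom bond, a hydride shift and a proton shift through one saddle point should be costly. It reasoned that ammonia would attack an ester poorly, and it expected the barrier to suffer for that. The forecaster thought that the nitrogen attack and the proton delivery to O7 would come first and would make C6 a stronger hydride source. The shift of H6 was expected to come only after that. Within the shift, the forecaster expected the old bond of H6 to loosen before the new one tightens. The forecaster concluded that the transition state would be late, and that the path would run in two stages through its single saddle.

Now we walk the path. Two conventions come first. For the energies, barriers are counted from the complex of the two partners; unless something else is named they are given in electronic energy, in the gas phase, at B3LYP-D3(BJ)/def2-SVP. For the bonds, the bond orders are of Wiberg's kind, in the IAO basis and the charges are IAO charges.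

Look at the reactant end and note where N4 stands relative to C6, and where the two hydrogens sit: 1% into the stretch of the path in which the bonds change, the electronic energy at B3LYP-D3(BJ)/def2-SVP in the gas phase stands at 16.5 kcal/mol above the complex of the two partners; C5-H6 is 2.13 Å long (bond order 0.02), C6-N4 is 2.11 Å long (0.23), O7-H4 is 1.98 Å long (0.04), C6-H6 is 1.12 Å long (0.87), N4-H4 is 1.02 Å long (0.89).

Where is the top of the climb? In the calculation, the transition state comes at 50% of the stretch of the path in which the bonds change. There the molecule shows a 41.6 kcal/mol barrier in electronic energy above the complex of the two partners at B3LYP-D3(BJ)/def2-SVP in the gas phase. A single-point energy on the same geometry yields a 49.1 kcal/mol barrier in electronic energy above the complex of the two partners at ωB97M-V/def2-TZVP//B3LYP-D3(BJ)/def2-SVP in the gas phase. On the height: the blind forecast of 45.0 kcal/mol for the barrier in electronic energy above the complex of the two partners at B3LYP-D3(BJ)/def2-SVP in the gas phase lies 3.4 kcal/mol over the calculated value. As for the place of the saddle, the blind forecast that the transition state would be late does not hold: judged by how far the bond changes have come, the transition state is central.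

Do the nitrogen's two bonds change one after the other? The computed bond orders say that along the path N4-H4 lags behind C6-N4. For the two bonds of H6, the blind forecast that C6-H6 would change before C5-H6 along the path stays open: the calculation does not settle it. The forecast that the path would run in two stages does not hold: the path has a single stage.

Finally go to the product end and check the same five bonds again, with H6 now at C5 and H4 at O7: 99% into the stretch of the path in which the bonds change, the electronic energy at B3LYP-D3(BJ)/def2-SVP in the gas phase stands at 6.3 kcal/mol below the complex of the two partners; C5-H6 is 1.11 Å long (bond order 0.91), C6-N4 is 1.40 Å long (1.09), O7-H4 is 0.97 Å long (0.80), C6-H6 is 2.17 Å long (0.01), N4-H4 is 1.93 Å long (0.08).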